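`C[C@:4]1(C2OCCO2)[CH:9]=[CH:6][CH2:2]1>>C/[C:4](C1OCCO1)=[CH:9]\[CH:6]=[CH2:2]`

`CC(C)(C)O[C@:4]1(C)[CH:9]=[CH:6][CH2:2]1>>CC(C)(C)O/[C:4](C)=[CH:9]/[CH:6]=[CH2:2]`

Taken from left to right as drawn, the one reaction is an electrocyclic ring opening of a cyclobutene and so is the other.

One group is swapped between the two structures: the 1,3-dioxolan-2-yl member carries a 1,3-dioxolan-2-yl group on C4, and the tert-butoxy member carries a tert-butoxy group on that same atom. Each left-hand side is a cyclobutene, a ring of four carbons with one double bond. In both, the ring runs C4, C9, C6, C2: C9 and C6 share the double bond, C2 is a methylene, and C4 bears a methyl group beside the swapped group. Each right-hand side is an open-chain diene with a methylene end at C2. The same bonds change in both reactions. C4-C2 breaks. C4-C9 rises to a double bond, C6-C2 rises to a double bond, and C9-C6 drops to a single bond. The swapped group sits directly on C4, an atom whose bonds change, on the left-hand side and on the right-hand side alike. In the 1,3-dioxolan-2-yl member it is joined to C4 through the ring carbon between its two oxygens. In the tert-butoxy member it is joined to C4 through oxygen, and the tertiary carbon stands on that oxygen.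

Either member's reaction energy is a difference between the reactant and the product, each at its lowest located minimum: right-hand side less left-hand side; the four reaction energies are computed at B3LYP-D3(BJ)/def2-SVP for the gas phase; reaction energies are ranked with their signs, the more negative being the lower, and not ranked at 1.0 kcal/mol or less apart; neither kind of energy has structures of its own: structures and harmonic frequencies are those of B3LYP-D3(BJ)/def2-SVP; each free energy is that of ideal gases at 1 atm and 298.15 K.

In electronic energy the 1,3-dioxolan-2-yl member shows a reaction energy of -11.6 kcal/mol, the tert-butoxy member one of -17.7 kcal/mol; the difference comes to 6.1 kcal/mol, and the lower value belongs to the tert-butoxy member.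

The reaction energies in free energy are -13.2 kcal/mol (the 1,3-dioxolan-2-yl member) and -19.9 kcal/mol (the tert-butoxy member); the two differ by 6.7 kcal/mol, with the tert-butoxy member the lower.

Subtracting the 1,3-dioxolan-2-yl member's reaction energy from the tert-butoxy member's gives the energy of a formal exchange: the tert-butoxy member's reaction forwards, the 1,3-dioxolan-2-yl member's backwards.

On going from electronic energy to free energy the reaction energy of the 1,3-dioxolan-2-yl member shifts by -1.6 kcal/mol, the one of the tert-butoxy member by -2.2 kcal/mol; the difference between the two changes by 0.6 kcal/mol, from -6.1 kcal/mol to -6.7 kcal/mol.

Within the class (177 counted pairs from 120 reactions), this change of the kind of energy shifts a reaction energy by 1.2 kcal/mol and the difference within a pair by 0.4 kcal/mol, median sizes; in eight pairs out of ten the difference changes by at most 0.7 kcal/mol; a lower member can be named in electronic energy in 114 pairs: in free energy the same member is lower in 108, the other in none, and the call is too close in 6; that count includes this pair.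

If a further pair from the class is to be judged, no correction is applied: the difference in electronic energy is taken over in free energy, and eight times out of ten that misses by 0.7 kcal/mol or less; the ranking is kept in 108 of 114 ranked pairs; for a single reaction energy the median shift is 1.2 kcal/mol, two times the difference's 0.4 kcal/mol or more; the counts compare one setting with the other and give no verdict on the harmonic treatment.

This pair: a change of 0.6 kcal/mol in the difference, within the 0.7 kcal/mol that covers eight pairs in ten; the ranking is the same both times: the tert-butoxy member lies lower in electronic energy and in free energy.

How often such an estimate holds was counted on some computed cases of the class; for further cases it may hold less often.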